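`CC(C)C1([S@H+:5][Si-:1](C)C)CC1`

Which bonds change in this step, and what barrier does the calculation give for it? The reacting atoms are Si1 and S5 in `CC(C)C1([S@H+:5][Si-:1](C)C)CC1>>CC(C)C1([S:5][SiH:1](C)C)CC1`: Si1 bears two methyl groups, and S5 bears H5 and a ring carbon of a three-membered ring, whose other two members are methylene carbons and which also carries an isopropyl group on that same ring carbon. As drawn, from left to right, this step is a shift of a hydrogen from sulfur to silicon in the Lewis adduct of a silylene with a single thiol molecule, the second half of the insertion into the S-H bond, computed in the gas phase. The reactant `CC(C)C1([SH+:5][Si-:1](C)C)CC1` is drawn with a formal positive charge on S5 and a formal negative charge on Si1. In that drawing Si1 has three bonds, to S5 and to the two methyl carbons, and S5 has three bonds, to Si1, H5 and the ring carbon. The S5-H5 bond breaks and the Si1-H5 bond forms in the same step, with H5 passing from S5 to Si1. The product `CC(C)C1([S:5][SiH:1](C)C)CC1` carries no formal charge on either atom: Si1 has four bonds and S5 has two.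

The level is B3LYP-D3(BJ)/def2-SVP throughout, and the kind of energy is electronic; barriers are heights above the reactant at its lowest located minimum; the structures are the gas-phase ones throughout, and a solvent model is laid on them in single-point calculations. This step's barrier is 11.1 kcal/mol in the gas phase and 13.5 kcal/mol in a conductor-like polarizable continuum model of acetonitrile: a change of +2.4 kcal/mol. Across the 141 steps counted in this class, the median of the shifts is +3.7 kcal/mol, and +2.8 kcal/mol to +4.6 kcal/mol is the span of eight in ten; this step is one of the counted; it lies below that span. If a further step of this class is in question, its barrier in the gas phase plus 3.7 kcal/mol stands for the one in the conductor-like model of acetonitrile, the margin being 0.9 kcal/mol (so far does the span reach from its median); the margin is as wide as the shift scatters in the class and says nothing of a model's accuracy. Taking this step as the case, 11.1 kcal/mol plus 3.7 kcal/mol is 14.8 kcal/mol, and the calculation in the conductor-like model of acetonitrile has 13.5 kcal/mol, and that leaves 1.3 kcal/mol, outside the margin; without the 3.7 kcal/mol of the rule the gap is 2.4 kcal/mol.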